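A: Two bonds are at stake in `O=[N+]([O-])c1cccc(/[CH:8]=[CH:7]/[CH2:9][B:6](F)F)c1>>O=[N+]([O-])c1cccc([C@@H:8]([CH:7]=[CH2:9])[B:6](F)F)c1`: B6-C8 has to form and B6-C9 has to break. The step drawn here, read from left to right, is a 1,3-borotropic shift of an allylboron compound.

B: Read the left side for me. What carries B6 there?

A: On the left B6 bears two fluorines and sits on C9, a methylene carbon. C9 is joined to C7, and C7 is double-bonded to C8, which holds the aryl ring with its nitro group. On the right B6 bears the same two fluorines, yet it sits on C8, the carbon that holds the ring, and C7 and C9 form a vinyl group. C8 is a stereocentre on that side.

B: So the carbon-carbon double bond changes place as well?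

A: Yes. C7-C8 drops to a single bond and C9-C7 rises to a double bond.

B: Which atoms keep what they carry?

A: C7 keeps its one hydrogen, C8 its one hydrogen and the ring, C9 its two hydrogens, and B6 its two fluorines. The ring with the nitro group is drawn alike on both sides. All the drawn change lies in the chain of C9, C7 and C8, and in which end of that chain holds B6.

B: Then let us walk the path from the left end. What do the energies and bond orders refer to?

A: Unless something else is named, an energy here is an electronic energy at B3LYP-D3(BJ)/def2-SVP in the gas phase, and a barrier is counted from the minimum at the reactant end of the path. Bond orders are Wiberg bond orders in the IAO basis.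

B: Take B6 with its distances to C8 and C9.

A: Along the path, at 23% of the stretch of the path in which the bonds change the electronic energy at B3LYP-D3(BJ)/def2-SVP in the gas phase is 19.7 kcal/mol above the minimum at the reactant end of the path, with B6-C8 at 2.26 Å (bond order 0.17), B6-C9 at 1.59 Å (0.87).

B: Where does the transition state lie?

A: The transition state lies at 54% of the stretch of the path in which the bonds change.

B: How high is it?

A: The calculation gives a barrier in electronic energy above the minimum at the reactant end of the path at B3LYP-D3(BJ)/def2-SVP in the gas phase that comes to 32.7 kcal/mol. Beside it stands a barrier in electronic energy above the minimum at the reactant end of the path at ωB97M-V/def2-TZVP//B3LYP-D3(BJ)/def2-SVP in the gas phase that comes to 31.6 kcal/mol.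

B: What do B6-C8 and B6-C9 look like there?

A: At 54% of the stretch of the path in which the bonds change the electronic energy at B3LYP-D3(BJ)/def2-SVP in the gas phase is 32.7 kcal/mol above the minimum at the reactant end of the path, with B6-C8 at 1.82 Å (bond order 0.52), B6-C9 at 1.87 Å (0.49).

B: How far have the bond changes come there?

A: Judged by how far the bond changes have come at the transition state, 52% on average (under 40% early, over 60% late), the transition state is central; the per cent of the stretch says where it lies on the way, which is another measure. The path runs in one stage.

B: Then take B6 with C8 and C9 once more, on the other side of the transition state.

A: On that side, at 97% of the stretch of the path in which the bonds change the electronic energy at B3LYP-D3(BJ)/def2-SVP in the gas phase is 16.0 kcal/mol above the minimum at the reactant end of the path, with B6-C8 at 1.58 Å (bond order 0.88), B6-C9 at 2.47 Å (0.10). The point at 97% of that stretch is not the path's end: its energy stands 9.2 kcal/mol above the minimum at the product end of the path. The step comes with a 6.8 kcal/mol reaction energy in electronic energy between the minima at the two ends of the path at B3LYP-D3(BJ)/def2-SVP in the gas phase.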